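`CC(=O)[N-:3][N+:7](C)=[CH2:9].N#CC[C:2]#[CH:5]`

Notes to self on this step, starting from what is drawn. In one partner, N3 carries the formal negative charge and an acetyl group, so it sits right next to a carbonyl carbon. Its neighbour N7 carries the formal positive charge and a methyl group, and N7 is double-bonded to C9, a methylene end with two hydrogens. In the other partner, C2 and C5 are the two alkyne carbons: C5 carries a single hydrogen, and C2 carries a cyanomethyl group, a methylene link out to the cyano group.

The whole thing with labels: `CC(=O)[N-:3][N+:7](C)=[CH2:9].N#CC[C:2]#[CH:5]>>CC(=O)[N:3]1[N:7](C)[CH2:9][C:2](CC#N)=[CH:5]1`.

Two bonds form, C9-C2 and N3-C5. N3 and C9 are the two ends of the chain through N7, and C2 and C5 are already joined, so a ring closes. The product as drawn holds a five-membered ring with two neighbouring nitrogens in it. Reading the drawing around that ring: the acetyl group stays on N3, the methyl group stays on N7, C9 keeps its two hydrogens, C2 keeps the cyanomethyl group, and C5 keeps its hydrogen. As drawn, C9-N7 drops to a single bond and C2-C5 drops to a double bond, and N3 and N7 both lose their formal charges.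

The step drawn here, read from left to right, is a 1,3-dipolar cycloaddition of an azomethine imine to an alkyne.

Conventions for these notes: unless something else is named, barriers are counted from the complex of the two partners and given in electronic energy, in the gas phase, at B3LYP-D3(BJ)/def2-SVP. For the bonds, bond orders are Wiberg bond orders in the IAO basis.

Where does the transition state lie? 35% of the stretch of the path in which the bonds change lies before the transition state.

Which lengths and bond orders do C9-C2 and N3-C5 have at that spot? At 35% of the stretch of the path in which the bonds change, the electronic energy at B3LYP-D3(BJ)/def2-SVP in the gas phase is 10.9 kcal/mol above the complex of the two partners, with C9-C2 at 2.32 Å (bond order 0.27), N3-C5 at 2.23 Å (0.27).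

How high is the climb? The calculation finds a barrier that comes to 10.9 kcal/mol in electronic energy above the complex of the two partners at B3LYP-D3(BJ)/def2-SVP in the gas phase. Right beside it stands a barrier that comes to 14.6 kcal/mol in electronic energy above the complex of the two partners at ωB97M-V/def2-TZVP//B3LYP-D3(BJ)/def2-SVP in the gas phase.

How far have the two forming bonds come at the saddle point? At the transition state the two forming bonds stand, on average, at 25% of their change in bond order; under 40% counts as early and over 60% as late, so it is early; the per cent of the stretch measures something else, the place on the way.

The path has a single stage.

What do C9-C2 and N3-C5 look like near the close of the stretch? At 98% of the stretch of the path in which the bonds change, the electronic energy at B3LYP-D3(BJ)/def2-SVP in the gas phase is 42.8 kcal/mol below the complex of the two partners, with C9-C2 at 1.54 Å (bond order 0.97), N3-C5 at 1.53 Å (1.00).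

From the point at 98% of that stretch the energy has 17.3 kcal/mol yet to fall to the minimum at the product end of the path.

The calculation arrives at a reaction energy that comes to -60.1 kcal/mol in electronic energy between the minima at the two ends of the path at B3LYP-D3(BJ)/def2-SVP in the gas phase.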